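I start at the reactant end, with every bond still as drawn. Two species: the anion `[Br-:5]` and the alkyl bromide `C[C@H:1]([CH3:9])[Br:4]`. I read the bromide atom by atom. C1 carries Br4, one hydrogen and two methyl groups. One of those methyl carbons is C9, and H9 is one of its hydrogens. Br5 is bonded to nothing and bears the negative charge.

Now the product side: `[BrH:5]`, `C[CH:1]=[CH2:9]` and `[Br-:4]`. I list what must happen. Br5-H9 forms. H9-C9 breaks. C1-Br4 breaks, and Br4 carries the negative charge away. C9-C1 rises to a double bond. That is an elimination, with the anion acting as base. The shape of the transition state is anti.

My questions. Do the three changing bonds to bromine and hydrogen move as one, or in sequence? Where on the path does the transition state lie? How high is the barrier?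

I fix the conventions now. On bonding, bond orders are Wiberg bond orders in the IAO basis. On energies, energies are given in electronic energy at B3LYP-D3(BJ)/ma-def2-SVP (with p functions on hydrogen) in a conductor-like polarizable continuum model of acetonitrile, unless something else is named, and a barrier is counted from the complex of the two partners; the geometries were optimised in that medium too.

I look at the start of the stretch. What matters there is how close Br5 stands to H9 and how long the bond from C1 to its bromine is. The calculation finds that 2% into the stretch of the path in which the bonds change, the electronic energy at B3LYP-D3(BJ)/ma-def2-SVP (with p functions on hydrogen) in a conductor-like polarizable continuum model of acetonitrile stands at 4.2 kcal/mol above the complex of the two partners; Br5-H9 is 2.78 Å long (bond order 0.03), H9-C9 is 1.11 Å long (0.90), C1-Br4 is 2.22 Å long (0.81).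

Next I ask about the sequence. I take the leaving group against the proton transfer. The computed path shows that along the path C1-Br4 changes before Br5-H9, and along the path H9-C9 lags behind C1-Br4. To pin the leaving group down, C1-Br4 is half changed at 35% of the stretch of the path in which the bonds change.

That leaves the two bonds at H9. Does the hydrogen leave carbon as it arrives at bromine? In the calculation, along the path H9-C9 and Br5-H9 change together.

Now the position of the top. I find that the transition state lies at 84% of the stretch of the path in which the bonds change. Judged by how far the bond changes have come, the transition state is late.

Then the height. The path itself has a barrier in electronic energy above the complex of the two partners at B3LYP-D3(BJ)/ma-def2-SVP (with p functions on hydrogen) in a conductor-like polarizable continuum model of acetonitrile that comes to 24.5 kcal/mol. On the same geometries, the second method gives a barrier in electronic energy above the complex of the two partners at ωB97M-V/def2-TZVP//B3LYP-D3(BJ)/ma-def2-SVP (with p functions on hydrogen) in a conductor-like polarizable continuum model of acetonitrile that comes to 30.9 kcal/mol.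

I go on past the top to the product end. There I check three things: where H9 now sits between C9 and Br5, what remains of the bond from C1 to Br4, and where the energy stands. At that end, 99% into the stretch of the path in which the bonds change, the electronic energy at B3LYP-D3(BJ)/ma-def2-SVP (with p functions on hydrogen) in a conductor-like polarizable continuum model of acetonitrile stands at 21.4 kcal/mol above the complex of the two partners; Br5-H9 is 1.49 Å long (bond order 0.81), H9-C9 is 1.88 Å long (0.11), C1-Br4 is 3.50 Å long (0.01).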